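What happens in this step between the amine borane and the imine, and how high is its barrier? Let us start with the drawing: `[BH3-:5][NH3+:3].CC(=O)OCC/[CH:8]=[N:9]/C>>[BH2:5][NH2:3].CC(=O)OCC[CH2:8][NH:9]C`. The step drawn here, read from left to right, is a transfer of two hydrogens from an amine borane to an imine.

Look at the left side, one molecule at a time. In the amine borane, boron B5 is joined to nitrogen N3. B5 bears three hydrogens, one of them H5, and carries the formal negative charge. N3 also bears three hydrogens, one of them H3, and carries the formal positive charge. The imine has a double bond between C8 and N9. N9 bears a methyl group. C8 bears one hydrogen and a chain of two methylene groups that ends at the oxygen of the ester group.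

Now follow the named hydrogens. The H3-N3 bond and the B5-H5 bond break, while the H3-N9 bond and the H5-C8 bond form. C8-N9 drops to a single bond. In the products, N9 is an amine nitrogen bearing the former H3, and C8 bears two hydrogens. B5 and N3 each bear two hydrogens and no formal charge.

On geometries from B3LYP-D3(BJ)/def2-SVP throughout: electronic energies in the gas phase, with barriers from the separated molecules. From B3LYP/def2-SVP to B3LYP-D3(BJ)/def2-SVP this step's barrier goes from 11.5 kcal/mol to 3.1 kcal/mol: by -8.4 kcal/mol. In its class 122 steps are computed alike, median move -7.3 kcal/mol; the middle eight tenths reach from -8.3 kcal/mol to -5.9 kcal/mol: this step lies under the lower end of that span. Take what B3LYP/def2-SVP gives for the barrier of a next step computed alike, add the class's median, and the result estimates the B3LYP-D3(BJ)/def2-SVP barrier within an allowance of 1.4 kcal/mol: it held in eight of ten or more of these steps. This step's own barriers, 11.5 kcal/mol at B3LYP/def2-SVP and 3.1 kcal/mol at B3LYP-D3(BJ)/def2-SVP, differ by 8.4 kcal/mol; counting the median in, the sum is 4.2 kcal/mol, the distance 1.1 kcal/mol: within the allowance; the allowance is the longer of the span's two sides from the median, so a step beyond the end nearer the median can still lie within the allowance. This step is one of the 122 steps counted. On the same geometries the more reliable ωB97M-V/def2-TZVP gives this step a barrier of 11.3 kcal/mol.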